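Ring of the reacting atoms, in `[CH:6]#[N+:3][NH-:4].C[C:9](C#N)=[CH2:2]>>C[C@:9]1(C#N)[CH:6]=[N:3][NH:4][CH2:2]1`: C6, N3, N4, C2 and C9, five atoms at the saddle point. As drawn, from left to right, this step is a 1,3-dipolar cycloaddition of a nitrile imine to an alkene.

Note to self: take the partners one at a time, then the bonds. The nitrile imine `[CH:6]#[N+:3][NH-:4]` is a chain of three heavy atoms, C6, N3 and N4. C6 carries one hydrogen and is triple-bonded to N3. N3 bears the formal plus charge. N4 bears the formal minus charge and one hydrogen. The chain has no other groups, so hydrogens are all that this partner carries on its reacting atoms.

The alkene `C[C:9](C#N)=[CH2:2]` has its double bond between C9 and C2. C2 is a methylene end with two hydrogens. C9 is the substituted carbon: it carries a methyl group and a cyano group, so the methyl carbon and the cyano carbon are both directly attached to a reacting atom.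

Now the bonds. Two bonds form. C6-C9 joins the carbon end of the chain to the substituted alkene carbon. N4-C2 joins the nitrogen end of the chain to the methylene end. C9-C2 drops to a single bond. C6-N3 is drawn as a triple bond in the reactant and as a double bond in the product. N3-N4 is drawn as a single bond on each side. Every heavy atom of the two partners stays in the product, and the drawing shows no bond lost outright.

Then the product, `C[C@:9]1(C#N)[CH:6]=[N:3][NH:4][CH2:2]1`: a five-membered ring running C9, C6, N3, N4, C2 and back to C9. It is drawn neutral, so the formal charges on N3 and N4 are gone. C6 keeps its hydrogen and is double-bonded to N3 in the ring. N4 keeps its hydrogen and now has C2 as a neighbour. C2 is a ring methylene. C9 has four different neighbours, namely the methyl group, the cyano group, C6 and C2, and it is drawn as a stereocentre with one configuration.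

How far a bond has come means the share that it has made of its change in Wiberg bond order between the path's two ends; energies are electronic, at B3LYP-D3(BJ)/def2-SVP, in the gas phase, counted from the complex of the two partners. The step has a barrier of 12.4 kcal/mol and a reaction energy of -50.4 kcal/mol. The saddle point in numbers: C6-C9 2.37 Å (bond order 0.23) and N4-C2 2.26 Å (bond order 0.30). At the saddle point the two forming bonds have come 27% of their way on the mean; its class, 273 steps computed alike, has a median of 23%, with eight of ten from 19% to 26%: this step lies at the upper edge of that span, within a point of its end. Halved at the median of their reaction energies, -56.0 kcal/mol, these steps show a median of 22% at the saddle points of the more downhill half and of 25% in the other half: in this class the bonds have come less far at the saddle points of the more downhill steps; this step is of the less downhill half. Taken class by class, 87 classes computed alike: the classes' saddle points lie at a median of 27% in the third with the most downhill median reaction energies (-107.9 kcal/mol to -31.5 kcal/mol), 39% in the middle third, 51% in the third at the uphill end (-9.5 kcal/mol to +39.7 kcal/mol); this step's class, at -56.0 kcal/mol, belongs to the first third; for related steps textbooks know this direction, the more downhill the earlier the saddle point, as the Hammond postulate. In this step's class the bonds have come within 4 points of the class's median in eight of ten or more of the steps: so much to allow for on a next step of the class; less far the more downhill that next step is.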